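In the step `[NH:6]=[CH2:8].[H]/N=[C:2](/C)[OH:5]>>[H]/N=[C:2](/C)[NH:6][CH2:8][OH:5]`, C2 of acetimidic acid bears a methyl group, the hydroxyl oxygen O5 and a doubly bonded nitrogen with one hydrogen, while methanimine brings a methylene end, C8, doubly bonded to N6, which carries one hydrogen. What changes in this step is this: a carbon-nitrogen bond forms, a carbon-oxygen bond forms, a carbon-oxygen bond breaks and a carbon-nitrogen double bond becomes a single bond; the class of this step holds steps that start from two molecules, taken from a public data set and computed anew, that share one pattern of such changes with it. The sorting looks at the changing bonds and at which of them share an atom, at nothing beyond in the molecules; the members hold up to 10 non-hydrogen atoms. Of the four atoms that react, C2 and O5 lie in one molecule and C8 and N6 in the other, each pair joined by a bond that changes. O5 bears one hydrogen, and C2 is the one reacting atom with a carbon group, its methyl. Its other neighbour, the imine nitrogen, stands outside the changing bonds. N6 forms the new bond N6-C2, and O5 passes from C2 to C8: C2-O5 breaks, C8-O5 forms, and C8-N6 drops to a single bond. At the saddle point, C2, N6, C8 and O5 form a ring of four atoms. The product has a new hydroxyl group on C8, and N6 bridges C2 and C8 as an amine nitrogen. C2 now bears two nitrogens and no oxygen. Gas phase, electronic energies, barriers from the separated molecules; the geometries come from B3LYP-D3(BJ)/def2-SVP. -1.5 kcal/mol: by so much this step's barrier moves from M06-2X/def2-TZVP, 57.0 kcal/mol, to ωB97M-V/def2-TZVP, 55.5 kcal/mol. Its class, 70 steps computed alike, has a median of -2.6 kcal/mol for that change, with eight of ten from -3.7 kcal/mol to -1.7 kcal/mol: this step lies over the upper end of that span. What to allow for on a next step of this class computed alike: 1.1 kcal/mol around the barrier at M06-2X/def2-TZVP with the class's median added, as in eight of ten or more of these steps. This step's own barriers, 57.0 kcal/mol at M06-2X/def2-TZVP and 55.5 kcal/mol at ωB97M-V/def2-TZVP, differ by 1.5 kcal/mol; adding the median gives 54.4 kcal/mol and leaves 1.1 kcal/mol: within the allowance; that allowance is the span's longer side from the median: a step can lie beyond the end nearer the median and within the allowance. This step belongs to the 70 steps counted.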